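`C[C@H:2]1[O:6][C:5](=O)[CH2:7][CH:9]=[C:3]1c1ccoc1`

Let us start at the board with what is drawn. The reactant is a six-membered ring that holds an ester group. C2 carries a methyl group and is bonded to the ring oxygen O6. Next to it, C3 carries the furyl ring and is double-bonded to C9. C9 is joined to the methylene carbon C7, C7 to the carbonyl carbon C5, and C5 to O6. We write the reaction out in full: `C[C@H:2]1[O:6][C:5](=O)[CH2:7][CH:9]=[C:3]1c1ccoc1>>C/[CH:2]=[C:3](\c1ccoc1)[CH:9]=[CH2:7].O=[C:5]=[O:6]`. As drawn, from left to right, this step is a retro-hetero-Diels-Alder loss of carbon dioxide from a 3,6-dihydro-2-pyranone to a diene.

Reading the two sides against each other, we see that C7-C5 breaks and C2-O6 breaks. C7-C9 rises to a double bond, and so does C3-C2. C9-C3 drops to a single bond, and O6-C5 gains double-bond character as the ester group leaves as carbon dioxide.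

The forecaster reasoned that both single bonds would go in one motion with little charge separation to exploit. It expected modest help from the furyl and methyl groups. It reasoned that such an extrusion should stay costly even so. The forecaster reasoned that the conjugated diene and above all carbon dioxide should repay the two single bonds lost. It expected electronic energy alone to run downhill.

Now we need a convention: unless something else is named, an energy here is an electronic energy at ωB97M-V/def2-TZVP on geometries from B3LYP-D3(BJ)/def2-SVP in the gas phase, and a barrier is counted from the reactant at its lowest located minimum. For our ring the calculation finds a barrier in electronic energy above the reactant at its lowest located minimum at ωB97M-V/def2-TZVP//B3LYP-D3(BJ)/def2-SVP in the gas phase that comes to 43.6 kcal/mol. On how high the climb goes, the blind forecast of 38.0 kcal/mol for the barrier in electronic energy above the reactant at its lowest located minimum at ωB97M-V/def2-TZVP//B3LYP-D3(BJ)/def2-SVP in the gas phase came out 5.6 kcal/mol too low.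

We go on through the kinds of energy. Zero-point energy comes next, with a barrier in electronic energy with zero-point energy above the reactant at its lowest located minimum at ωB97M-V/def2-TZVP//B3LYP-D3(BJ)/def2-SVP in the gas phase that comes to 40.9 kcal/mol. Enthalpy brings a barrier in enthalpy above the reactant at its lowest located minimum at ωB97M-V/def2-TZVP//B3LYP-D3(BJ)/def2-SVP in the gas phase that comes to 41.2 kcal/mol. For free energy we have a barrier in free energy (harmonic, 1 atm) above the reactant at its lowest located minimum at ωB97M-V/def2-TZVP//B3LYP-D3(BJ)/def2-SVP in the gas phase that comes to 40.8 kcal/mol. Treating the low modes differently, we reach a barrier in free energy (low modes after Grimme, 1 atm) above the reactant at its lowest located minimum at ωB97M-V/def2-TZVP//B3LYP-D3(BJ)/def2-SVP in the gas phase that comes to 40.7 kcal/mol.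

A standard state is the reference pressure or concentration at which each species is counted in a free energy, and for a dissolved species it is a fixed molar concentration. Changing to that reference, we get a barrier in free energy (harmonic, 1 M) above the reactant at its lowest located minimum at ωB97M-V/def2-TZVP//B3LYP-D3(BJ)/def2-SVP in the gas phase that comes to 40.8 kcal/mol. With both changes in place, we write down a barrier in free energy (low modes after Grimme, 1 M) above the reactant at its lowest located minimum at ωB97M-V/def2-TZVP//B3LYP-D3(BJ)/def2-SVP in the gas phase that comes to 40.7 kcal/mol.

Where does the count start? The path itself offers a second zero, with a barrier in electronic energy above the minimum at the reactant end of the path at ωB97M-V/def2-TZVP//B3LYP-D3(BJ)/def2-SVP in the gas phase that comes to 43.6 kcal/mol.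

Now we ask where the step leads. We begin with a 2.4 kcal/mol reaction energy in electronic energy between the minima at the two ends of the path at B3LYP-D3(BJ)/def2-SVP in the gas phase. We then have a 3.0 kcal/mol reaction energy in electronic energy between the minima at the two ends of the path at ωB97M-V/def2-TZVP//B3LYP-D3(BJ)/def2-SVP in the gas phase. The calculation closes with a 5.3 kcal/mol reaction energy in electronic energy between the separate, relaxed molecules of the two sides at ωB97M-V/def2-TZVP//B3LYP-D3(BJ)/def2-SVP in the gas phase. The blind forecast of -11.0 kcal/mol for the reaction energy in electronic energy between the separate, relaxed molecules of the two sides at ωB97M-V/def2-TZVP//B3LYP-D3(BJ)/def2-SVP in the gas phase came out 16.3 kcal/mol too low.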